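The bonds to be made and broken can be read from the atom labels of the reaction `COC(=O)[N-:9][N+:2](C)=[CH2:5].CC[C:7]#[CH:8]>>CC[C:7]1=[CH:8][N:9](C(=O)OC)[N:2](C)[CH2:5]1`. As drawn, from left to right, this step is a 1,3-dipolar cycloaddition of an azomethine imine to an alkyne. The azomethine imine `COC(=O)[N-:9][N+:2](C)=[CH2:5]` offers three reacting atoms in an open chain. C5 is a methylene end, double-bonded to N2, which bears a methyl group and the formal positive charge; N9, bonded to N2, bears the formal negative charge and a methoxycarbonyl group. The alkyne `CC[C:7]#[CH:8]` is terminal: C8 bears one hydrogen, and C7 bears an ethyl group. Two bonds form: C5-C7 joins the methylene end to the ethyl-bearing alkyne carbon, and N9-C8 joins the negatively charged nitrogen to the terminal alkyne carbon. No bond breaks as drawn. C5-N2 drops to a single bond, and C7-C8 drops from a triple to a double bond. The product `CC[C:7]1=[CH:8][N:9](C(=O)OC)[N:2](C)[CH2:5]1` has no formal charges and contains a five-membered ring, with N2, N9, C8, C7 and C5 in sequence. The level is B3LYP-D3(BJ)/def2-SVP throughout, and the kind of energy is electronic; as its zero a barrier has the separated molecules; the structures are the gas-phase ones throughout, and a solvent model is laid on them in single-point calculations. For this step the calculation gives a barrier of 3.2 kcal/mol in the gas phase and of 5.6 kcal/mol in a conductor-like polarizable continuum model of toluene, a shift of +2.4 kcal/mol with the change of medium. In the class as counted, 187 steps, a median shift of +1.7 kcal/mol is found, and a span of +1.0 kcal/mol to +3.0 kcal/mol for eight of ten; this step, itself counted, lies within that span. With a further step of the class in view, the barrier in the gas phase plus 1.7 kcal/mol serves as the estimate of the one in the conductor-like model of toluene; the margin that goes with the estimate is 1.3 kcal/mol (so far does the span reach from its median); the margin speaks of the shift alone and leaves open whether the continuum model is right; more than half of the median shift is margin here (1.3 kcal/mol of 1.7 kcal/mol): the direction carries to a further step, the size much less so. On the present step 3.2 kcal/mol plus 1.7 kcal/mol comes out at 4.9 kcal/mol; the barrier computed in the conductor-like model of toluene is 5.6 kcal/mol; the two lie 0.7 kcal/mol apart, inside the margin; had nothing been added, 2.4 kcal/mol would lie between the two.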